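`C[C:6]#[CH:7].CC[S:3][OH:4]`

C6-H4 and C7-S3 have to be made and O4-H4 has to be broken in `C[C:6]#[CH:7].CC[S:3][OH:4]>>CC[S@@:3](/[CH:7]=[CH:6]/C)=[O:4]`. As drawn, from left to right, this step is a syn addition of a sulfenic acid to an alkyne over five centres, giving the vinyl sulfoxide. The alkyne is propyne, `[CH:7]#[C:6]C`: C7 is the terminal carbon and bears its own hydrogen, and C6 is the inner carbon and bears the methyl group. The sulfenic acid, `CC[S:3][OH:4]`, has an ethyl group on S3, and S3 is joined to O4, which carries H4. The C6-C7 triple bond is drawn as a double bond in the product. In that vinyl sulfoxide S3 bears the ethyl group, a double-bonded O4 and C7, and is a stereocentre as drawn. C6 now bears the former H4 and the methyl group, C7 bears S3 and its hydrogen, and the methyl group stands trans to S3 across the double bond. Gas phase, electronic energies, barriers from the separated molecules; the geometries come from B3LYP-D3(BJ)/def2-SVP. The barrier of this step: 11.5 kcal/mol at B3LYP-D3(BJ)/def2-SVP; 13.0 kcal/mol at B3LYP-D3(BJ)/def2-TZVP; the move, +1.5 kcal/mol. Computed alike, 338 steps of its class show a median move of +1.7 kcal/mol; eight of ten moves range from +1.2 kcal/mol to +2.8 kcal/mol: this step lies inside that span. For a next step computed alike expect the barrier at B3LYP-D3(BJ)/def2-TZVP within 1.1 kcal/mol of its barrier at B3LYP-D3(BJ)/def2-SVP plus the class's median: no fewer than eight of ten counted steps lay within the allowance. By themselves this step's two barriers differ by 1.5 kcal/mol; after the median is added the sum, 13.2 kcal/mol, stands 0.2 kcal/mol away, within the allowance. The 338 steps counted include this step.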